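`CCOC(=O)C[C:3](=[O:7])[CH2:5][SiH3:8]>>CCOC(=O)C[C:3]([O:7][SiH3:8])=[CH2:5]`

`CC(=O)OCC[C:3](=[O:7])[CH2:5][SiH3:8]>>CC(=O)OCC[C:3]([O:7][SiH3:8])=[CH2:5]`

Read from left to right, both reactions drawn here are of one class: each is a 1,3-shift of a silyl group from carbon to oxygen.

A single group separates the two structures: the ethoxycarbonyl member bears an ethoxycarbonyl group at the position where the acetoxymethyl member bears an acetoxymethyl group. That position is an unlabelled methylene carbon bonded to C3. The changed group sits one carbon away from C3, and none of its atoms gains or loses a bond. Each reactant is a ketone: C3 is the carbonyl carbon, O7 its oxygen, and C5 a methylene carbon on the other side of C3 that carries the silyl group through Si8. In the ethoxycarbonyl member the ester function is an ethyl ester joined through its carbonyl carbon; in the acetoxymethyl member it is an acetate joined through its alkoxy oxygen, by way of its own methylene carbon. In both reactions the Si8-C5 bond breaks and the Si8-O7 bond forms. C5-C3 rises to a double bond, and C3-O7 drops to a single bond. Each product is a silyl enol ether with a methylene end at C5 and the silyl group on O7; the ethyl ester and the acetate stand unchanged in their products.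

The zero of both barriers is the reactant at its lowest located minimum; which barrier is the lower is said only for gaps over 1.0 kcal/mol; the level and the medium stay the same throughout: B3LYP-D3(BJ)/def2-SVP, in the gas phase; both kinds of energy rest on the geometries computed at B3LYP-D3(BJ)/def2-SVP, and the harmonic frequencies are computed there too; a free energy here means 298.15 K and an ideal gas at 1 atm for every molecule.

In electronic energy the calculation gives 33.0 kcal/mol for the ethoxycarbonyl member and 31.4 kcal/mol for the acetoxymethyl member; the acetoxymethyl member's is the lower by 1.6 kcal/mol.

The ethoxycarbonyl member's barrier stands at 33.4 kcal/mol and the acetoxymethyl member's at 31.1 kcal/mol in free energy; the acetoxymethyl member's is the lower by 2.3 kcal/mol.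

With the change of the kind of energy the ethoxycarbonyl member's barrier moves by +0.4 kcal/mol and the acetoxymethyl member's by -0.3 kcal/mol; the gap, the acetoxymethyl member's barrier less the ethoxycarbonyl member's, goes from -1.6 kcal/mol to -2.3 kcal/mol: a move of 0.7 kcal/mol.

With 196 pairs of 185 reactions of this class counted, a single barrier moves by a median of 0.4 kcal/mol, the gap of a pair by a median of 0.5 kcal/mol, signs left aside; eight of ten gaps stay within 0.9 kcal/mol; where the gap is called in electronic energy, in 127 pairs, the order holds in free energy in 105, turns in none and is too close to call in 22; the count takes in this pair too.

When a further pair of the class is taken up, the gap in electronic energy stands for the gap in free energy, give or take 0.9 kcal/mol in eight cases of ten; the barriers themselves move no further in this class: 0.4 kcal/mol in the median against 0.5 kcal/mol; these numbers leave aside how near the harmonic treatment comes to the truth.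

With 0.7 kcal/mol, the move of this pair's gap lies within the allowance of 0.9 kcal/mol; and the order stands: the lower barrier is the acetoxymethyl member's in electronic energy and in free energy.

How often such an estimate holds was counted on some computed cases of the class; for further cases it may hold less often.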